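I start from the drawing, `COc1ccccc1[SiH2:4][CH2:7]/[CH:3]=[CH:5]/C>>COc1ccccc1[SiH2:4][C@@H:5](C)[CH:3]=[CH2:7]`, and from the two bonds it demands: Si4-C5 forms and Si4-C7 breaks. As drawn, from left to right, this step is a 1,3-silyl shift of an allylsilane. Now the atoms around those two bonds. Si4 carries two hydrogens and a benzene ring, and the ring has a methoxy group on the carbon next to the one bonded to silicon. C7 is a methylene group in the reactant and a terminal alkene carbon in the product. C5 carries a methyl group on both sides of the arrow. C3 stands between them, bonded to each. The carbon chain has to reorganise too: C7-C3 rises to a double bond and C3-C5 drops to a single bond. So silicon moves from one end of a three-carbon chain to the other end.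

I write down what is open. Is there a stop on the way? What do the two silicon-carbon bonds look like at the saddle point? Where does charge go? How high is the climb, and where does it end?

The stop, then. The path runs in one stage. Now the geometry. The optimised reactant has Si4-C7 at 1.90 Å at the reactant end of the path, and the product has Si4-C5 at 1.91 Å at the product end of the path. Between them, I find Si4-C5 at 2.32 Å and Si4-C7 at 2.33 Å at the transition state.

Lengths are one measure, and I want a second. By bond order is meant the Wiberg bond order in the IAO basis, by charge the IAO charge, at B3LYP-D3(BJ)/def2-SVP. For the two silicon-carbon bonds I read Si4-C5 with a bond order of 0.27 at the transition state and Si4-C7 with a bond order of 0.26. In the carbon chain I read C7-C3 with a bond order of 1.28 and C3-C5 with a bond order of 1.29.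

How far has each bond travelled? Si4-C5 has covered 29% of the way to its product bond order, and Si4-C7 has covered 73% of the way to its product bond order. At the transition state, Si4-C7 is further along than Si4-C5. Where does that put the saddle point as a whole? The two forming and breaking bonds have made 51% of their change in bond order on average at the transition state, and the transition state is central.

Charge next, atom by atom. For silicon I have Si4 with a charge of 0.79 e at the reactant end of the path and Si4 with a charge of 0.88 e at the transition state. For the carbon that receives it I have C5 with a charge of -0.14 e at the reactant end of the path and C5 with a charge of -0.26 e at the transition state. For the carbon that releases it I have C7 with a charge of -0.52 e at the reactant end of the path and C7 with a charge of -0.47 e at the transition state.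

Now the height. Unless something else is named, an energy here is an electronic energy with zero-point energy at ωB97X-D/def2-TZVP on geometries from B3LYP-D3(BJ)/def2-SVP in the gas phase, and a barrier is counted from the minimum at the reactant end of the path. The calculation gives a 48.5 kcal/mol barrier in electronic energy with zero-point energy above the minimum at the reactant end of the path at ωB97X-D/def2-TZVP//B3LYP-D3(BJ)/def2-SVP in the gas phase.

Last, the end of the step. Here I take a reaction energy in electronic energy with zero-point energy between the minima at the two ends of the path at ωB97X-D/def2-TZVP//B3LYP-D3(BJ)/def2-SVP in the gas phase that comes to 4.6 kcal/mol.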